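`O=[N+]([O-])[C:9](=[CH2:3])[CH2:5][CH2:7][C:1]([N+](=O)[O-])=[CH2:8]`

Nitro groups on both halves of this one: C9 carries one, C1 carries the other, and both carbons are reacting atoms, while the other four reacting atoms are methylene carbons: `O=[N+]([O-])[C:9](=[CH2:3])[CH2:5][CH2:7][C:1]([N+](=O)[O-])=[CH2:8]>>O=[N+]([O-])[C:9]([CH2:3][CH2:8][C:1]([N+](=O)[O-])=[CH2:7])=[CH2:5]`. The step drawn here, read from left to right, is a Cope rearrangement.

Notes on the reactant. It is an open chain of six carbons, running C3, C9, C5, C7, C1, C8, with a double bond at each end. C9 is double-bonded to the methylene end C3, and C1 is double-bonded to the methylene end C8. The two inner carbons, C5 and C7, are methylenes joined by a single bond. So each nitro carbon stands in a double bond and also holds one inner methylene. C9 and C1 bear no hydrogen. Each nitro group has a formal plus on nitrogen and a formal minus on one oxygen, and the molecule as a whole is neutral.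

Now the changes. C3-C8 forms, joining the two methylene ends. C5-C7 breaks, cutting the chain between the inner methylenes. C3-C9 drops to a single bond, and so does C1-C8. C9-C5 rises to a double bond, and so does C7-C1. No hydrogen moves between atoms, and the nitro groups stay on C9 and C1. At the saddle point, the reacting atoms form a ring of six atoms, a boat.

New in the product is the single bond C3-C8 in the middle of the chain, with C5 and C7 as the methylene ends, double-bonded to the nitro carbons C9 and C1. Drop the labels and both sides are the same molecule.

Gas phase, electronic energies, barriers from the reactant at its lowest located minimum; the geometries come from B3LYP-D3(BJ)/def2-SVP. This step's barrier reads 43.2 kcal/mol at M06-2X/def2-TZVP and 44.4 kcal/mol at ωB97M-V/def2-TZVP, a move by +1.2 kcal/mol. Of its class 506 steps are computed alike: for them that move has a median of +2.2 kcal/mol, and eight of ten lie between +1.8 kcal/mol and +2.8 kcal/mol: this step lies under the lower end of that span. The barrier at M06-2X/def2-TZVP with the class's median added came within 0.6 kcal/mol of the barrier at ωB97M-V/def2-TZVP in eight of ten or more of these steps: allow for as much on a next step of the class. On this step itself 43.2 kcal/mol with the median added gives 45.4 kcal/mol, 1.0 kcal/mol from the 44.4 kcal/mol at ωB97M-V/def2-TZVP: outside that allowance.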